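`C/[C:8](c1ccc([N+](=O)[O-])cc1)=[S+:1]\[O-:5].CC(=O)[C:2]#[CH:9]`

The sulfine carbon C8 carries a methyl group and a phenyl ring with a nitro group at the position opposite C8, and it is double-bonded to S1. S1 in turn holds O5; as drawn, S1 bears a formal positive charge and O5 a formal negative one. The partner is a terminal alkyne: C9 carries one hydrogen and nothing else, while C2 carries the acetyl group, whose carbonyl carbon stands directly next to the triple bond. The reaction as drawn is `C/[C:8](c1ccc([N+](=O)[O-])cc1)=[S+:1]\[O-:5].CC(=O)[C:2]#[CH:9]>>CC(=O)[C:2]1=[CH:9][C@@:8](C)(c2ccc([N+](=O)[O-])cc2)[S:1][O:5]1`. The step drawn here, read from left to right, is a 1,3-dipolar cycloaddition of a sulfine (a thiocarbonyl oxide) to an alkyne.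

Two new bonds form, C8-C9 and O5-C2. C8-S1 drops to a single bond, and C9-C2, a triple bond on the left, is drawn as a double bond on the right. The product holds a ring of five atoms, C2, C9, C8, S1 and O5. The sulfine supplies three of these atoms, C8, S1 and O5, and the alkyne supplies the other two, C9 and C2. C8 ends up with four different groups: the methyl group, the nitro-substituted ring, S1 and C9. In the product, S1 and O5 carry no formal charge, C2 still holds the acetyl group, and C9 still holds its hydrogen.

What do the structures leave open? Where on the path does the transition state lie, how high does it stand, and do the two new bonds change together or one after the other?

Barriers are counted from the complex of the two partners; unless something else is named they are given in electronic energy, in the gas phase, at B3LYP-D3(BJ)/def2-SVP. By bond order is meant the Wiberg bond order in the IAO basis, by charge the IAO charge.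

The pairs of atoms to watch are C8 with C9 and O5 with C2. 3% into the stretch of the path in which the bonds change, the electronic energy at B3LYP-D3(BJ)/def2-SVP in the gas phase stands at 10.6 kcal/mol above the complex of the two partners; C8-C9 is 2.55 Å long (bond order 0.07), O5-C2 is 2.61 Å long (0.05).

Where does the transition state lie? The transition state comes at 36% of the stretch of the path in which the bonds change, and judged by how far the bond changes have come, the transition state is early. How high does this saddle point stand? The calculation finds a barrier of 19.0 kcal/mol in electronic energy above the complex of the two partners at B3LYP-D3(BJ)/def2-SVP in the gas phase. The same saddle point carries a barrier of 25.4 kcal/mol in electronic energy above the complex of the two partners at ωB97M-V/def2-TZVP//B3LYP-D3(BJ)/def2-SVP in the gas phase.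

Do C8-C9 and O5-C2 change together or one after the other? Along the path C8-C9 changes before O5-C2. C8-C9 is half changed at 41% of the stretch of the path in which the bonds change, and O5-C2 is half changed at 61% of that stretch. Along the path the bonds change in one stage.

The same two pairs, C8 with C9 and O5 with C2, are the atoms to look at again further along the path. 50% into the stretch of the path in which the bonds change, the electronic energy at B3LYP-D3(BJ)/def2-SVP in the gas phase stands at 14.7 kcal/mol above the complex of the two partners; C8-C9 is 1.87 Å long (bond order 0.67), O5-C2 is 2.14 Å long (0.41). The point at 50% of that stretch is not the path's end: its energy stands 65.9 kcal/mol above the minimum at the product end of the path. The calculation gives a -51.2 kcal/mol reaction energy in electronic energy between the minima at the two ends of the path at B3LYP-D3(BJ)/def2-SVP in the gas phase. A basis as small as def2-SVP describes oxidised sulfur poorly. On the same geometries the more reliable ωB97M-V/def2-TZVP gives this step a reaction energy of -44.7 kcal/mol.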